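Student: How high is the barrier when `CCC(=O)/C=C\C(N)=O` splits into `CCC1(O)C=C1` and `N=C=O`, and what does the transition state look like?

Tutor: Let me begin where a forecaster began who saw only the structures. The forecaster pictured one cyclic event, in which the amide part would leave while the remaining carbon chain would close to a three-membered ring. The forecaster reasoned that the cis double bond should put the amide group and the ketone oxygen on the same side, so that the hydrogen could be handed across as the ring closes. The forecaster judged the hydroxy-substituted cyclopropene to be a costly product. It reasoned that the loss of the amide's conjugation with the enone would be only partly repaid by the new bonds. The forecaster therefore expected a transition state that would look like the products, with the forming carbon-carbon bond already fairly short and the breaking one considerably stretched. The forecaster concluded that the barrier should be very high, since the chain would have to bend sharply to close so small a ring.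

Now read the drawn structures for yourself. In the labelled reaction, `CC[C:2](/C=[CH:6]\[C:7](=O)[NH2:3])=[O:4]>>CC[C:2]1([OH:4])C=[CH:6]1.O=[C:7]=[NH:3]`, four bonds are made or lost. C2-C6 forms and closes the three-membered ring. O4-H3 forms and gives the hydroxyl group. C7-C6 breaks and sets the amide carbon free. N3-H3 breaks as the hydrogen leaves nitrogen. The reacting atoms C2, O4, H3, N3, C7 and C6 make up a ring of six atoms at the transition state.

What does the geometry look like there? The calculation locates a saddle point with C2-C6 at 1.86 Å and O4-H3 at 1.07 Å and C7-C6 at 2.21 Å and N3-H3 at 1.44 Å at the transition state. For scale, the calculation gives C7-C6 measuring 1.51 Å at the reactant end of the path, and it gives C2-C6 measuring 1.50 Å at the product end of the path. The saddle point carries a single imaginary frequency of 660i cm-1, and within that motion N3-H3 makes up 42% of the stretching of the four forming and breaking bonds in the imaginary mode.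

How far have the bonds changed? A word on the bookkeeping: the charges are IAO charges and the bond orders are of Wiberg's kind, in the IAO basis, at B3LYP-D3(BJ)/def2-SVP. By that count, on average the four forming and breaking bonds stand at 64% of their change in bond order at the transition state. For the hydrogen, N3-H3 and O4-H3 are about equally far along at the transition state. As for the course of the whole event, along the path the bonds change in one stage.

Now your question about the height needs an energy, and with it a convention: the level is ωB97M-V/def2-TZVP//B3LYP-D3(BJ)/def2-SVP in the gas phase and the energies are given in electronic energy, unless something else is named; a barrier is counted from the minimum at the reactant end of the path. The calculation gives a barrier of 89.9 kcal/mol in electronic energy above the minimum at the reactant end of the path at ωB97M-V/def2-TZVP//B3LYP-D3(BJ)/def2-SVP in the gas phase. For the two ends it gives a reaction energy of 55.3 kcal/mol in electronic energy between the minima at the two ends of the path at ωB97M-V/def2-TZVP//B3LYP-D3(BJ)/def2-SVP in the gas phase.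

That leaves the comparison, item by item. On the position of the saddle point: the blind forecast that the transition state would be late holds: the saddle point is late. On the ring-closing bond: the blind forecast of 1.85 Å for C2-C6 at the transition state came out 0.01 Å too short, which counts as a hit. On the bond to the amide carbon: the forecast of 2.05 Å for C7-C6 came out 0.16 Å too short. On the height: the blind forecast of 68.0 kcal/mol for the barrier in electronic energy above the minimum at the reactant end of the path at ωB97M-V/def2-TZVP//B3LYP-D3(BJ)/def2-SVP in the gas phase came out 21.9 kcal/mol too low.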